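Which bonds have to be made, and which bonds change their order, in `C/[CH:5]=[CH:9]/[CH:2]=[CH:8]/Cl.N#C[C:4]#[CH:1]>>C[C@@H:5]1[CH:9]=[CH:2][C@H:8](Cl)[C:4](C#N)=[CH:1]1`? The step drawn here, read from left to right, is a Diels-Alder reaction with an alkyne as the dienophile.

Take the two molecules in turn, reading them by their labels. The diene is a chain of five carbons, and the methyl carbon at one end has no label. Next to that methyl group stands C5, which carries one hydrogen and is double-bonded to C9. A single bond joins C9 to C2, and C2 is double-bonded to C8, which carries a chlorine and one hydrogen. The four reacting carbons of the diene are therefore C5, C9, C2 and C8, with the methyl group at one end and the chlorine at the other.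

What about the alkyne? It has three carbons and one nitrogen. A triple bond joins C1 to C4, C1 carries a hydrogen, and C4 carries the cyano group.

Now the bonds. Two new bonds form: C5-C1 and C8-C4. Which ends meet? The methyl-bearing C5 bonds to the hydrogen-bearing C1, and the chlorine-bearing C8 bonds to the cyano-bearing C4. Does any bond break outright? None does; the others change order. C5-C9 drops to a single bond, and so does C2-C8. C9-C2 rises to a double bond, and C1-C4 goes from a triple to a double bond. At the saddle point the reacting atoms form a ring of six atoms.

What is new in the product? It has a ring of six carbons with two double bonds, C9-C2 and C1-C4. C5 now bears the methyl group and a hydrogen, C8 bears the chlorine and a hydrogen, and both are drawn as stereocentres.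

Both barriers are electronic energies in the gas phase, counted from the separated molecules, on geometries from B3LYP-D3(BJ)/def2-SVP. The barrier of this step: 13.1 kcal/mol at B3LYP-D3(BJ)/def2-SVP; 16.0 kcal/mol at B3LYP-D3(BJ)/def2-TZVP; the move, +2.9 kcal/mol. In its class, 78 steps computed alike, the same change comes to +2.5 kcal/mol in the median and to between +1.6 kcal/mol and +3.1 kcal/mol in eight of ten: this step lies inside that span. The barrier at B3LYP-D3(BJ)/def2-SVP with the class's median added came within 0.9 kcal/mol of the barrier at B3LYP-D3(BJ)/def2-TZVP in eight of ten or more of these steps: allow for as much on a next step of the class. For this step the sum is 15.6 kcal/mol and the barrier at B3LYP-D3(BJ)/def2-TZVP 16.0 kcal/mol: 0.4 kcal/mol apart, within the allowance.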